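The forecaster had before it the two drawn molecules, the product, the list of bonds that change, and the question that was asked; it had no geometry, no energy and no orbital of the calculation. The reaction is `CC(=O)[C:1]#[N+:6][O-:5].CC(=O)N[CH:7]=[CH2:4]>>CC(=O)N[C@@H:7]1[C:1](C(C)=O)=[N:6][O:5][CH2:4]1`. For naming, partner A is `CC(=O)[C:1]#[N+:6][O-:5]`, which bears C1, O5 and N6, and partner B is `[CH2:4]=[CH:7]NC(C)=O`, which bears C4 and C7. As drawn, C1 carries an acetyl group and is triply bonded to N6, which bears the formal positive charge, while O5 bears the negative one. In partner B the carbon C7 carries the nitrogen of an acetamide group and C4 is the methylene end of the double bond. C1-C7 forms and O5-C4 forms, so a ring of five atoms closes, an acetyl group and the acetamide nitrogen standing on neighbouring ring carbons.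

From these structures alone the forecaster reasoned toward a barrier. It reasoned that additions of this kind should not cost much. The forecaster thought that the acetyl group on C1 would help by bringing down the frontier orbitals of partner A. Against this it argued that partner B would be only moderately activated, and that the two neighbouring substituents would add some cost. The forecaster assumed that the complex of the two partners would be stabilised by contact between them, which should add to the climb counted from it. For the geometry, the forecaster expected both new bonds to be still long at the saddle point. It guessed that C1-C7 would be the longer of the two, because the forecaster thought the electronic pairing of the ends should push O5-C4 along. The forecaster reasoned that heat would be released and that the transition state should therefore be early.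

Now to the optimised saddle point, whose reacting atoms form a ring of five atoms and which has a single imaginary frequency of 427i cm-1. The carbon-carbon contact comes out with C1-C7 measuring 2.17 Å at the transition state, against C1-C7 measuring 1.52 Å at the product end of the path. The blind forecast of 2.30 Å for C1-C7 at the transition state was 0.13 Å too long, which counts as a hit. On the oxygen side the structure has O5-C4 measuring 2.23 Å, and the finished ring has O5-C4 measuring 1.45 Å at the product end of the path. As to this second distance, the blind forecast of 2.15 Å for O5-C4 at the transition state was 0.08 Å too short, which counts as a hit. The guess that C1-C7 would be the longer of the two did not hold, however: it is the shorter at the transition state.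

How far the bonding has changed at this point needs a definition: the charges are IAO charges and the bond orders are of Wiberg's kind, in the IAO basis, at B3LYP-D3(BJ)/def2-SVP. By that count, C1-C7 has made 35% of its change in bond order at the transition state, and O5-C4 has made 29% of its change in bond order. The calculation adds that on average the two forming bonds stand at 32% of their change in bond order. Among the bonds already present, the saddle point shows a bond order of 2.01 for C1-N6, a bond order of 1.55 for C7-C4 and a bond order of 1.43 for N6-O5. Where this places the saddle point along the path is the next question: the blind forecast that the transition state would be early holds: the transition state is early. Along the whole course, the path has a single stage.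

The flow of charge between the molecules can be read from the fragments: partner A has taken up 0.10 e of charge at the transition state. The orbital energies of the separate partners bear on the same matter, since the gap from the HOMO of partner B to the LUMO of partner A at B3LYP-D3(BJ)/def2-SVP, 4.0 eV, is smaller than the gap from the HOMO of partner A to the LUMO of partner B at B3LYP-D3(BJ)/def2-SVP, 7.3 eV.

The energies remain, and a convention is needed for them: energies are given in enthalpy at ωB97M-V/def2-TZVP//B3LYP-D3(BJ)/def2-SVP in the gas phase, unless something else is named, and a barrier is counted from the complex of the two partners. The ring closure ends with a reaction energy in enthalpy between the minima at the two ends of the path at ωB97M-V/def2-TZVP//B3LYP-D3(BJ)/def2-SVP in the gas phase that comes to -34.8 kcal/mol. A continuum was also tried: going from the gas phase to the SMD (solvation model based on density) continuum model of acetonitrile at B3LYP-D3(BJ)/def2-SVP, in electronic energy, lowers the barrier, counted from the complex of the two partners, by 2.0 kcal/mol. The height of the saddle point depends on the functional, which is reason to give the whole set; with the saddle point and the minima on both sides kept as optimised at B3LYP-D3(BJ)/def2-SVP, the barrier in enthalpy above the complex of the two partners in the gas phase comes to 19.7 kcal/mol at B3LYP-D3(BJ)/def2-SVP, 18.2 kcal/mol at B3LYP/6-31G(d), 25.7 kcal/mol at M06-2X/def2-TZVP, 21.8 kcal/mol at ωB97X-D/6-311+G(d,p) and 22.4 kcal/mol at ωB97M-V/def2-TZVP. The blind forecast of 13.5 kcal/mol for the barrier in enthalpy above the complex of the two partners at ωB97M-V/def2-TZVP//B3LYP-D3(BJ)/def2-SVP in the gas phase was 8.9 kcal/mol too low.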